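The bonds to be made and broken are read from the labels of `C[c:8]1[n:4][n:5][n:1](-c2cccc(-c3ccccc3Cl)c2)[n:3]1>>C[C:8]#[N+:3][N-:1]c1cccc(-c2ccccc2Cl)c1.[N:4]#[N:5]`: C8-N4 and N1-N5 are broken, and no two atoms that stand apart in the reactant are joined in the products. As drawn, from left to right, this step is a loss of dinitrogen from a 2-substituted tetrazole to a nitrile imine. The reactant, `C[c:8]1[n:4][n:5][n:1](-c2cccc(-c3ccccc3Cl)c2)[n:3]1`, holds a five-membered ring of one carbon and four nitrogens, with its atoms in the order C8, N4, N5, N1, N3 and back to C8. C8 carries a methyl group. N1 carries a phenyl ring, and that ring bears, meta to N1, a second phenyl ring with a chlorine atom ortho to the bond between the two rings. N3, N4 and N5 carry no substituent. Breaking two bonds of the ring divides its five atoms into a set of three, C8, N3 and N1, and a set of two, N4 and N5. The set of three belongs to the open chain `C[C:8]#[N+:3][N-:1]c1cccc(-c2ccccc2Cl)c1`, where C8 has two neighbours, the methyl carbon and N3, and N1 has two neighbours, N3 and the phenyl carbon. This chain carries a positive formal charge on N3 and a negative formal charge on N1, while the reactant as drawn carries no formal charges. The set of two is the neutral diatomic molecule `[N:4]#[N:5]`. C8-N3 and N5-N4 are bonds of the ring in the reactant, and each is drawn as a triple bond in the products. Reaction energies are differences between the separate, relaxed molecules of the two sides; only the level of the energy changes: the geometries are those of B3LYP-D3(BJ)/def2-SVP; the energies are electronic, in the gas phase. This step's reaction energy reads 17.8 kcal/mol at M06-2X/def2-TZVP and 22.2 kcal/mol at ωB97M-V/def2-TZVP: the reaction energy shifts by +4.4 kcal/mol. Over 274 counted steps of this class, the same change of level shifts the reaction energy by +3.6 kcal/mol in the median, by +3.0 kcal/mol to +5.4 kcal/mol in eight of ten; this step is among those counted and lies inside that span. Given a further step of the class, add 3.6 kcal/mol to the value at M06-2X/def2-TZVP, and the result estimates its reaction energy at ωB97M-V/def2-TZVP; the margin is 1.8 kcal/mol (how far the span above reaches from its median); such a margin covers the move from one level to the other and says nothing of the error left at the second. For this step the rule yields 17.8 kcal/mol plus 3.6 kcal/mol, that is 21.4 kcal/mol, where ωB97M-V/def2-TZVP gives 22.2 kcal/mol, 0.8 kcal/mol away, inside the margin.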